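In `CS(=O)(=O)/[CH:5]=[CH:2]/[CH:6]=[CH2:4]` a methylsulfonyl group sits on C5, one end of a chain of four carbons, C5, C2, C6 and C4, and C4 is a plain methylene end. In `O=[N+]([O-])[CH:9]=[CH2:1]` a nitro group sits on C9, and C1 is the methylene end of that double bond.

Which bonds have to change to reach `CS(=O)(=O)[C@@H:5]1[CH:2]=[CH:6][CH2:4][CH2:1][C@@H:9]1[N+](=O)[O-]`? C4-C1 forms and C5-C9 forms, so a six-membered carbon ring closes. C4-C6, C2-C5 and C1-C9 each drop to a single bond, and C6-C2 rises to a double bond. The two carbons that carry the sulfonyl and the nitro group become neighbours in the product.

What does the saddle point look like? There the reacting atoms form a ring of six atoms, and the approach is endo. The saddle point and the minima on both sides were optimised at B3LYP-D3(BJ)/def2-SVP in the gas phase; every other level enters as a single point on those structures.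

How high is the barrier, and how does its value depend on the level that is named with it? A convention is needed before any energy is given: barriers are counted from the separated molecules; unless something else is named they are given in electronic energy, in the gas phase, at B3LYP-D3(BJ)/def2-SVP.

What does the step to the same functional name with another basis set and no added term do? In electronic energy in the gas phase, the change from B3LYP-D3(BJ)/def2-SVP to B3LYP/6-31G(d)//B3LYP-D3(BJ)/def2-SVP raises the barrier, counted from the separated molecules, by 12.7 kcal/mol.

And a change of functional name with the basis set kept? In electronic energy in the gas phase, the change from B3LYP-D3(BJ)/def2-SVP to PBE0-D3(BJ)/def2-SVP//B3LYP-D3(BJ)/def2-SVP lowers the barrier, counted from the separated molecules, by 1.1 kcal/mol.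

Two levels remain, which share their first name and differ in basis set. For one of them, in electronic energy in the gas phase, the change from B3LYP-D3(BJ)/def2-SVP to ωB97X-D/6-311+G(d,p)//B3LYP-D3(BJ)/def2-SVP raises the barrier, counted from the separated molecules, by 8.4 kcal/mol. For the other, in electronic energy in the gas phase, the change from B3LYP-D3(BJ)/def2-SVP to ωB97X-D/def2-TZVP//B3LYP-D3(BJ)/def2-SVP raises the barrier, counted from the separated molecules, by 11.1 kcal/mol.

What are the barriers themselves, in the same order of levels? The calculation finds that, keeping the structures of the saddle point and of the minima on both sides as B3LYP-D3(BJ)/def2-SVP gave them, the barrier in electronic energy above the separated molecules in the gas phase is 6.6 kcal/mol at B3LYP-D3(BJ)/def2-SVP, 19.4 kcal/mol at B3LYP/6-31G(d), 5.5 kcal/mol at PBE0-D3(BJ)/def2-SVP, 15.0 kcal/mol at ωB97X-D/6-311+G(d,p) and 17.7 kcal/mol at ωB97X-D/def2-TZVP.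

How does the energy of the ring product stand against the two separate reactants? At the geometry's own level the step has a -52.7 kcal/mol reaction energy in electronic energy between the separate, relaxed molecules of the two sides at B3LYP-D3(BJ)/def2-SVP in the gas phase. Next in the order comes a -38.7 kcal/mol reaction energy in electronic energy between the separate, relaxed molecules of the two sides at B3LYP/6-31G(d)//B3LYP-D3(BJ)/def2-SVP in the gas phase. The third level yields a -61.9 kcal/mol reaction energy in electronic energy between the separate, relaxed molecules of the two sides at PBE0-D3(BJ)/def2-SVP//B3LYP-D3(BJ)/def2-SVP in the gas phase. The single points of the remaining pair give a -50.8 kcal/mol reaction energy in electronic energy between the separate, relaxed molecules of the two sides at ωB97X-D/6-311+G(d,p)//B3LYP-D3(BJ)/def2-SVP in the gas phase and a -46.2 kcal/mol reaction energy in electronic energy between the separate, relaxed molecules of the two sides at ωB97X-D/def2-TZVP//B3LYP-D3(BJ)/def2-SVP in the gas phase.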